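A: Start with what the forecaster had in hand. It saw the drawn structures, the list of bonds that change, the method and the medium. It saw no energy, no length and no bond order from the calculation.

B: And the structures are which?

A: The reactant is `C[O:4][N:3](C)[N:5]=[C:8]=O`, the product `C[O:4][C:8](=O)/[N:5]=[N:3]/C`. The methoxy oxygen O4 sits on N3 at the start and on C8 at the end. N3 is joined to N5, and N5 to C8.

B: Then O4-C8 forms and N3-O4 breaks. What closes the loop?

A: The reacting atoms N3, N5, C8 and O4 make a ring of four atoms at the saddle point. In the drawing N3-N5 rises to a double bond and N5-C8 drops to a single bond.

B: How did the forecaster get from there to a barrier?

A: The forecaster reasoned that a weak nitrogen-oxygen bond would be traded for a strong carbon-oxygen bond. It reasoned that the isocyanate carbon should attract the lone pairs of the methoxy oxygen, so that bonding to carbon could begin while the old bond was still partly there. Both points were expected to bring the barrier down.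

B: And what would push it up?

A: The forecaster argued that a four-centre shift should be costly even with a strong driving force. It thought that the oxygen would have to bridge two atoms kept apart by a single nitrogen. It also thought that the lone pair on the amine nitrogen would be poorly aligned with the pi system it should feed.

B: What about the geometry?

A: The forecaster reasoned that the small ring should force the two partial bonds to a like extension. Both were expected to be stretched beyond ordinary single bonds. The guessed position of the transition state was central.

B: Good. Now the calculation. Geometry before energy, please.

A: The old bond starts with N3-O4 measuring 1.42 Å at the reactant end of the path. At the saddle point the optimised structure has N3-O4 measuring 1.83 Å at the transition state.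

B: On that distance, the forecast of 1.85 Å for N3-O4 came out 0.02 Å too long, which counts as a hit. And the new bond?

A: The same structure shows O4-C8 measuring 1.71 Å, and the path ends with O4-C8 measuring 1.33 Å at the product end of the path.

B: The blind forecast of 1.80 Å for O4-C8 at the transition state came out 0.09 Å too long, which counts as a hit. How are bond changes counted here?

A: A convention comes in at this point: bond orders are Wiberg bond orders in the IAO basis and charges are IAO charges, at B3LYP-D3(BJ)/def2-SVP. The two bonds to oxygen carry an O4-C8 bond order of 0.53 at the transition state and an N3-O4 bond order of 0.55.

B: And the other two sides of the ring?

A: There the analysis yields an N5-C8 bond order of 1.46 and an N3-N5 bond order of 1.26.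

B: How far along is each bond to oxygen?

A: O4-C8 has covered 48% of the way to its product bond order, and N3-O4 has covered 42% of the way to its product bond order. On average the two forming and breaking bonds stand at 45% of their change in bond order.

B: Is there any pause along the way?

A: The path runs in one stage, and along the path O4-C8 and N3-O4 change together. The computed measure is a synchronicity of 0.94 at the transition state.

B: Where on the path does the saddle point lie, then?

A: The blind forecast that the transition state would be central holds: this is a central transition state.

B: Do the charges move?

A: On carbon the analysis has a charge of 0.49 e on C8 at the reactant end of the path and a charge of 0.52 e on C8 at the transition state. On oxygen it has a charge of -0.32 e on O4 at the reactant end of the path and a charge of -0.32 e on O4 at the transition state.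

B: Now the energies. Under which convention?

A: For all of them, the level is ωB97M-V/def2-TZVP//B3LYP-D3(BJ)/def2-SVP in the gas phase and the energies are given in electronic energy, unless something else is named; a barrier is counted from the minimum at the reactant end of the path. From end to end the calculation gives a reaction energy in electronic energy between the minima at the two ends of the path at ωB97M-V/def2-TZVP//B3LYP-D3(BJ)/def2-SVP in the gas phase that comes to -37.1 kcal/mol.

B: And the climb to the four-atom ring?

A: It comes out as a barrier in electronic energy above the minimum at the reactant end of the path at ωB97M-V/def2-TZVP//B3LYP-D3(BJ)/def2-SVP in the gas phase that comes to 31.6 kcal/mol.

B: On the height, the blind forecast of 33.0 kcal/mol for the barrier in electronic energy above the minimum at the reactant end of the path at ωB97M-V/def2-TZVP//B3LYP-D3(BJ)/def2-SVP in the gas phase came out 1.4 kcal/mol too high, which counts as a hit.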